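`COC(=O)c1ccc([S@:7]([CH2:6][CH:1]=[CH2:4])=[O:9])cc1>>COC(=O)c1ccc([S:7][O:9][CH2:4][CH:1]=[CH2:6])cc1`

`Fc1cc(F)cc([S@:7]([CH2:6][CH:1]=[CH2:4])=[O:9])c1>>Fc1cc(F)cc([S:7][O:9][CH2:4][CH:1]=[CH2:6])c1`

As drawn, from left to right, either reaction is a [2,3]-sigmatropic rearrangement of an allylic sulfoxide or selenoxide (the Mislow-Evans type).

The allyl chain and the sulfoxide are the same in the 4-(methoxycarbonyl)phenyl member and the 3,5-difluorophenyl member. In each starting material, S7 carries O9 through a double bond, an aryl ring, and the allyl chain through C6. C6 is a methylene joined to C1, and C1 is double-bonded to the terminal methylene C4. The reaction takes place along that stretch of atoms, from O9 through S7, C6 and C1 to C4.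

The new bond is C4-O9, so the oxygen ends up on the terminal alkene carbon. C6-S7 breaks, and the chain comes off sulfur at the carbon where it was attached. In the same step C1-C6 rises to a double bond and C4-C1 drops to a single bond, so the alkene now lies between C1 and C6. S7 stays attached to O9 and to its aryl ring throughout.

The one thing changed is the aryl ring on S7, an atom whose bond to C6 breaks. In the 4-(methoxycarbonyl)phenyl member the ring carries a methyl ester on the carbon para to sulfur. In the 3,5-difluorophenyl member it carries two fluorines, on the two carbons meta to sulfur. These substituents stand on ring carbons that are not bonded to S7, and no ring atom makes or breaks a bond.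

Each product is an open-chain allyl compound with a sulfur-oxygen single bond: the aryl ring on S7, S7 on O9, O9 on C4, and a terminal alkene between C1 and C6.

The level B3LYP-D3(BJ)/def2-SVP and the gas phase hold for every barrier here; for either member a barrier is the height above the reactant at its lowest located minimum; each structure is optimised at B3LYP-D3(BJ)/def2-SVP, and the harmonic frequencies are computed on it at the same level; two barriers that lie 1.0 kcal/mol or less apart count as too close to call; 298.15 K and 1 atm, ideal gas, are the conditions of the free energies.

For the 4-(methoxycarbonyl)phenyl member the barrier in electronic energy is 10.9 kcal/mol, for the 3,5-difluorophenyl member it is 12.0 kcal/mol; the gap is 1.1 kcal/mol, and the lower barrier is the 4-(methoxycarbonyl)phenyl member's.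

In free energy the calculation gives 11.5 kcal/mol for the 4-(methoxycarbonyl)phenyl member and 12.1 kcal/mol for the 3,5-difluorophenyl member; at 0.6 kcal/mol apart the two are too close to call.

With the change of the kind of energy the 4-(methoxycarbonyl)phenyl member's barrier moves by +0.6 kcal/mol and the 3,5-difluorophenyl member's by +0.1 kcal/mol; the gap, the 3,5-difluorophenyl member's barrier less the 4-(methoxycarbonyl)phenyl member's, goes from +1.1 kcal/mol to +0.6 kcal/mol: a move of 0.5 kcal/mol.

Over 156 counted pairs, made of 125 reactions of this class, by size, the median move is 0.3 kcal/mol for a barrier and 0.4 kcal/mol for a gap, and eight gaps of ten move by 0.9 kcal/mol or less; among the 86 pairs with a called gap in electronic energy the order is the same in free energy for 76, the other way round for none and too close to call for 10; the count holds this pair too.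

If a further pair of this class is in question, the gap in electronic energy stands for the gap in free energy, give or take 0.9 kcal/mol in eight cases of ten; a barrier by itself moves by 0.3 kcal/mol in the median, no further than a gap (0.4 kcal/mol); these numbers leave aside how near the harmonic treatment comes to the truth.

For this pair the gap's move is 0.5 kcal/mol: within the 0.9 kcal/mol of eight in ten; the order of the two is called in electronic energy and too close to call in free energy.

How often such an estimate holds was counted on some computed cases of the class; for further cases it may hold less often.

With the geometries unchanged, a better level, ωB97M-V/def2-TZVP, gives electronic barriers of 23.9 kcal/mol for the 4-(methoxycarbonyl)phenyl member and 24.3 kcal/mol for the 3,5-difluorophenyl member.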